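`C[C:8](=O)[O:3]/[CH:1]=[C:5](/C1CCC1)[C:9](C)=[O:6]>>C[C:8](=O)[O:6]/[C:9](C)=[C:5](/C1CCC1)[CH:1]=[O:3]`

`C[C:8](=O)[O:3]/[CH:1]=[C:5](/CC#N)[C:9](C)=[O:6]>>C[C:8](=O)[O:6]/[C:9](C)=[C:5](/CC#N)[CH:1]=[O:3]`

One class holds both reactions shown: taken from left to right as drawn, either one is a 1,5-shift of an acyl group between the two oxygens of an enol ester of a 1,3-dicarbonyl compound.

Both reactions share one reacting frame: a chain of three carbons, C1, C5 and C9, with O3 on C1, O6 on C9, and an acetyl group whose carbonyl carbon is C8. On the left-hand side of each, C1 carries one hydrogen and O3, and O3 carries the acetyl group through C8, an enol ester; C1 and C5 are joined by a double bond, and C9 is a ketone carbon bearing O6 and a methyl group. On the right-hand side the enol ester stands at C9, and C1 belongs to an aldehyde group. In both members O6-C8 is the new bond and O3-C8 is lost. C5-C1 drops to a single bond, C9-C5 rises to a double bond, C1-O3 rises to a double bond and O6-C9 drops to a single bond. One group separates the two members, and it sits on C5 on both sides of each reaction: in the cyclobutyl member a ring of four carbons, joined to C5 through one of them, and in the cyanomethyl member a methylene carbon on C5 that bears the cyano group. C5 is itself an atom whose bonds change, with C1 and C9 as its neighbours; O3, O6 and C8 are further off.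

Only the kind of energy changes; level and medium stay B3LYP-D3(BJ)/def2-SVP and the gas phase; reaction energies are ranked with their signs, the more negative being the lower, and not ranked at 1.0 kcal/mol or less apart; for both members the reaction energy is taken between the reactant and the product, each at its lowest located minimum, right-hand side less left-hand side; the structures of reactants and products were optimised once, at B3LYP-D3(BJ)/def2-SVP, and their harmonic frequencies come from that level too; zero-point correction means adding, for each molecule, the energy that its harmonic vibrations keep at absolute zero.

The cyclobutyl member has a reaction energy of 5.9 kcal/mol in electronic energy, the cyanomethyl member one of 3.8 kcal/mol: a difference of 2.1 kcal/mol, and the cyanomethyl member lies lower.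

In the zero-point-corrected energy, 5.5 kcal/mol is computed as the reaction energy of the cyclobutyl member, 3.5 kcal/mol as that of the cyanomethyl member: the cyanomethyl member is lower in reaction energy by 2.0 kcal/mol.

Subtracting the cyclobutyl member's reaction energy from the cyanomethyl member's gives the energy of a formal exchange: the cyanomethyl member's reaction forwards, the cyclobutyl member's backwards.

From electronic energy to the zero-point-corrected energy, -0.4 kcal/mol is the shift of the cyclobutyl member's reaction energy and -0.3 kcal/mol that of the cyanomethyl member's; the difference reads -2.1 kcal/mol in electronic energy and -2.0 kcal/mol in the zero-point-corrected energy and so changes by 0.1 kcal/mol.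

For 294 pairs from 224 reactions of the class, by size, reaction energies shift by 0.3 kcal/mol in the median and differences change by 0.1 kcal/mol; eight in ten differences change by no more than 0.3 kcal/mol; 76 pairs can be ranked in electronic energy, and in the zero-point-corrected energy the ranking is unchanged in 69, reversed in none and lost, as too close, in 7; that count includes this pair.

Looking ahead to the next pair of this class, estimate the difference in the zero-point-corrected energy by the one in electronic energy; eight times out of ten the two lie within 0.3 kcal/mol; of the 76 ranked pairs the ranking survives in 69; one reaction energy alone shifts by 0.3 kcal/mol in the median, at least double the 0.1 kcal/mol of a difference; agreement between the two settings is counted; the accuracy of the harmonic treatment is a separate matter.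

The rule, applied to this pair, misses by 0.1 kcal/mol, within the 0.3 kcal/mol allowed; the cyanomethyl member stays the lower member, in electronic energy and in the zero-point-corrected energy.

How often such an estimate holds was counted on some computed cases of the class; for further cases it may hold less often.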